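`[Au+:5]<-1(<-[C:4](#[C:3]1C)c1c([OH:2])c2c([C@H](C[C@H]3C(C)(CCC[C@]3(O)C2)C)O)cc1[C@@H](C)CO)<-[C:1]1N(C(C)C)C=CN1C(C)C`

The organic partner is a phenol whose ring carries, on the carbon beside the one bearing O2, an alkyne attached through C4 with a methyl on C3, and this alkyne sits side-on on Au5. The same ring carries a hydroxyalkyl side chain and is fused to a saturated carbocyclic framework that bears further hydroxyl groups and a geminal dimethyl unit. The step, from start to end, is this:

`[Au+:5]<-1(<-[C:4](#[C:3]1C)c1c([OH:2])c2c([C@H](C[C@H]3C(C)(CCC[C@]3(O)C2)C)O)cc1[C@@H](C)CO)<-[C:1]1N(C(C)C)C=CN1C(C)C>>[Au:5]([c:4]1[c:3](C)[oH+:2]c2c1c([C@@H](C)CO)cc1[C@@H](O)C[C@H]3C(CCC[C@@]3(Cc12)O)(C)C)<-[C:1]1N(C=CN1C(C)C)C(C)C`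

OrbMol v2 (a neural network potential) yielded the coordinates and energies. In the starting complex Au5 holds a diisopropyl imidazolylidene carbene. An arrow marks a ligand atom that lends electrons to the metal, and arrows from neighbouring carbons stand together for one side-on hold. What happens here is the closure of a five-membered ring by a neighbouring heteroatom on a gold-bound alkyne. In the drawing C3-O2 forms while Au5-C3 breaks. This is a single step of the cycle, from a complex treated as already formed. The complex bears a single positive charge overall, with no counterion.

The forecaster had the structures, the type of step, the method and a remark on the start, and no number. The forecaster took the carbene for a strong, compact donor whose isopropyl groups shielded the metal only modestly, and it reasoned that gold stayed linear and slipped along the alkyne from the side-on hold toward a single bond to C4. It judged that this slippage made C3 electrophilic, with the methyl on C3 helping to carry positive charge. It took O2 for a weak nucleophile, a phenol oxygen that shared its electrons with the ring and kept its proton throughout. It saw the closure as geometrically awkward, for the alkyne had to bend, yet it noted that the oxygen already sat fairly near and reasoned that little else had to reorganise; with no base in the gas phase to relieve the growing oxonium charge, it expected a barrier of middling height. It weighed the new carbon-oxygen bond, a strong gold-carbon sigma bond and an aromatic furan ring against a very acidic protonated oxygen, and it reasoned that donation from the gold-bearing carbon toward C3 and O2 spread some of that charge, which led it to a step roughly thermoneutral and slightly downhill. From such a step it expected a saddle point central to slightly early, with the new bond between C3 and O2 still long and gold pulled away from C3 as it slid onto C4.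

What does the calculation find? OrbMol v2 was fitted to ωB97M-V/def2-TZVPD; a small network trained at this level on similar steps corrected its electronic energies. The electronic energies hold no zero-point energy. Values are gas-phase electronic energy, counted from the starting form. The step climbs over a 20.2 kcal/mol barrier. The barrier rests on a single starting conformer. For the barrier the guess came to 13.0 kcal/mol, 7.2 kcal/mol too low. The end lies 18.3 kcal/mol above the start. The guess of -3.0 kcal/mol for the end minus the start turned out 21.3 kcal/mol too low. The profile leaves 1.9 kcal/mol for the reverse step. In one direction, forward or back, the barrier is near the error of the method. With zero-point energy the reverse barrier lies under one kcal/mol.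

What becomes of the gold along the path? Au5-C4 passes from 2.27 Å in the first minimum to 2.08 Å at the saddle and to 2.06 Å in the second minimum. The angle Au5-C4-C3 reads 114° in the transition state, against 74° in the first minimum and 122° in the second minimum. The angle C1-Au5-C4 is 178° in the transition state and 179° in the second minimum. C4-C3 is 1.22 Å in the first minimum, 1.29 Å in the transition state and 1.32 Å in the second minimum. Where does the saddle point sit between the minima? C3-O2 goes from 1.86 Å at the saddle to 1.56 Å in the second minimum. On C3-O2 in the transition state the forecaster named 1.92 Å, which is 0.06 Å too long. Au5-C3 stands at 2.85 Å at the saddle point, against 2.26 Å in the first minimum and 2.98 Å in the second minimum. On Au5-C3 at the saddle point the forecaster offered 2.65 Å, which is 0.20 Å too short. By these lengths the saddle point lies later than the central to slightly early one that the forecaster expected.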